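Here on the board is the fluoro member, `C/[CH:7]=[CH:4]/[CH:5]=[CH:3]/Cl.FC[CH:9]=[O:2]>>C[C@H:7]1[CH:4]=[CH:5][C@@H:3](Cl)[C@@H:9](CF)[O:2]1`. C3 carries the chlorine, C7 carries the methyl group, and the aldehyde carbon C9 carries a methylene group that bears the fluorine. Two bonds form, C3-C9 and C7-O2, and a six-membered ring closes in the product. Along that ring C5-C4 rises to a double bond, while C3-C5 and C4-C7 each drop to a single bond, and C9-O2 drops to a single bond. The second member keeps the diene `C/C=C/C=C/Cl` and takes the aldehyde `[O:2]=[CH:9]Cc1ccc(Br)cc1` as its partner. We have one change: the fluorine on that methylene gives way to a 4-bromophenyl ring. The changed group stands on the carbon next to C9, outside the ring that closes.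

The forecaster reasoned that the barrier would hang mostly on how electrophilic C9 would be. It reasoned that a fluorine next to the carbonyl carbon would pull electron density through the bonds and would ease the approach of C3. The forecaster thought that the group of the 4-bromophenyl member would withdraw only weakly. The forecaster concluded that the fluoro member should have the lower barrier. It guessed a figure for the gap between the two as well.

Unless the sentence names something else, read every energy as electronic energy at ωB97M-V/def2-TZVP on geometries from B3LYP-D3(BJ)/def2-SVP in the gas phase and every barrier as measured from the separated molecules. On the ranking of the two barriers, the blind forecast that the fluoro member would have the lower barrier does not hold: the barrier in electronic energy above the separated molecules at ωB97M-V/def2-TZVP//B3LYP-D3(BJ)/def2-SVP in the gas phase for the fluoro member, 21.5 kcal/mol, is higher than that for the 4-bromophenyl member, 19.1 kcal/mol. For the size of the gap, the blind forecast of 1.5 kcal/mol for the gap by which the fluoro member would lie below the other, both barriers taken in electronic energy above the separated molecules at ωB97M-V/def2-TZVP//B3LYP-D3(BJ)/def2-SVP in the gas phase, came out 3.9 kcal/mol too large. Setting the two members side by side, the barrier in electronic energy above the separated molecules at ωB97M-V/def2-TZVP//B3LYP-D3(BJ)/def2-SVP in the gas phase of the 4-bromophenyl member lies 2.4 kcal/mol below that of the fluoro member.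

Now we turn to each member's transition state. By bond order is meant the Wiberg bond order in the IAO basis, by charge the IAO charge, at B3LYP-D3(BJ)/def2-SVP. We ask how far C3-C9 and C7-O2 have come, and what charge sits on C3, C7, C9 and O2. The two members are about the same in the mean share of their change in bond order that the two forming bonds have made, the charge on C3, the charge on C7, the charge on C9, the charge on O2 and the synchronicity, all at the transition state. And where on the path do the two saddle points stand? The transition state is central in both members. We move on to the other end of the path, the closed ring. The reaction energy in electronic energy between the separate, relaxed molecules of the two sides at ωB97M-V/def2-TZVP//B3LYP-D3(BJ)/def2-SVP in the gas phase for the fluoro member, -30.9 kcal/mol, and that for the 4-bromophenyl member, -30.9 kcal/mol, are about the same. Last on the board, the barrier in electronic energy above the separated molecules at B3LYP-D3(BJ)/def2-SVP in the gas phase for the fluoro member, 15.9 kcal/mol, is higher than that for the 4-bromophenyl member, 12.4 kcal/mol.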